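Which bonds have to be made and broken in `CO[B:2](OC)[C@H:7]1[CH:1]=[CH:5][CH:4]=[C:9]1Cl>>CO[B:2](OC)[C:9]1(Cl)[CH:7]=[CH:1][CH:5]=[CH:4]1`?

The step drawn here, read from left to right, is a [1,5]-sigmatropic shift of a boryl group around a cyclopentadiene ring. The new bond is B2-C9, and the bond that is lost is B2-C7.

What is the reactant, `CO[B:2](OC)[C@H:7]1[CH:1]=[CH:5][CH:4]=[C:9]1Cl`? It is a five-membered carbon ring with two double bonds, C5-C1 and C9-C4. C7 is the one saturated ring atom, and it carries a hydrogen and the boron atom B2. Two methoxy groups sit on B2. C9 is the ring neighbour of C7 and carries chlorine.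

What happens to the bonds of the ring? C7-C1 rises to a double bond, and C4-C5 rises to a double bond. C9-C4 drops to a single bond, and C5-C1 drops to a single bond.

What is new in the product, `CO[B:2](OC)[C:9]1(Cl)[CH:7]=[CH:1][CH:5]=[CH:4]1`? C9 is now the saturated ring atom and bears both chlorine and B2, while C7 has hydrogen as its one substituent.

Counted from the reactant at its lowest located minimum: electronic energies, gas phase, geometries from B3LYP-D3(BJ)/def2-SVP throughout. This step's barrier reads 19.2 kcal/mol at M06-2X/def2-TZVP and 20.4 kcal/mol at ωB97M-V/def2-TZVP, a move by +1.2 kcal/mol. In its class the 92 steps computed alike have a median move of +0.9 kcal/mol; the middle eight tenths reach from +0.1 kcal/mol to +1.4 kcal/mol: this step lies inside that span. Take the barrier at M06-2X/def2-TZVP of a next step computed alike and add the median of its class; the barrier at ωB97M-V/def2-TZVP should lie within 0.8 kcal/mol of that: eight of ten or more of the steps counted came within the allowance. Taken as it is, this step's barrier at M06-2X/def2-TZVP misses the one at ωB97M-V/def2-TZVP by 1.2 kcal/mol; with the median added the sum reads 20.1 kcal/mol and misses by 0.3 kcal/mol: within the allowance. This step is one of the 92 steps counted.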